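`COC(=O)C[C:1]1=[C:4](C)[CH2:9]N(C)[CH2:6]1`

The ring nitrogen of the reactant carries a methyl group, C4 carries a second methyl group, and C1 carries a side chain, a methylene bearing a methyl ester: `COC(=O)C[C:1]1=[C:4](C)[CH2:9]N(C)[CH2:6]1>>COC(=O)C[c:1]1[c:4](C)[cH:9]n(C)[cH:6]1.[H][H]`. The step drawn here, read from left to right, is a loss of dihydrogen from a five-membered ring (a 1,4-elimination across the ring). The reactant, `COC(=O)C[C:1]1=[C:4](C)[CH2:9]N(C)[CH2:6]1`, is a dihydropyrrole, a ring of four carbons and one nitrogen with its one carbon-carbon double bond between C1 and C4. C9 and C6 are the two ring methylene carbons, and the ring nitrogen stands between them. H9 is one of the two hydrogens on C9, and H6 is one of the two on C6. C9 is attached to C4, the carbon with the methyl group, while C6 is attached to C1, the carbon with the side chain. The product side holds two molecules. The first, `COC(=O)C[c:1]1[cH:6]n(C)[cH:9][c:4]1C`, is a pyrrole in which C9 and C6 each bear one hydrogen. The second, `[H][H]`, is dihydrogen, made up of H9 and H6. H9-H6 is the new bond. C9-H9 is lost, and C6-H6 is lost. As drawn, C9-C4 rises to a double bond, C1-C6 rises to a double bond, and C4-C1 drops to a single bond. The two reaction energies told here are taken between the separate, relaxed molecules of the two sides, as the product side's energy less the reactant side's; energies, geometries and harmonic frequencies alike come from B3LYP-D3(BJ)/def2-SVP, gas phase; in this class one molecule becomes two. The correction of this step is -7.6 kcal/mol: its reaction energy is 6.3 kcal/mol in electronic energy and -1.3 kcal/mol with zero-point energy. Zero-point energy is what vibrations hold even at absolute zero; one molecule ends as two, so some vibrations have turned into free motion, and the product side holds less zero-point energy. Leaving the class aside and counting all 8,144 computed steps in which one molecule becomes two, none larger than 24 non-hydrogen atoms, the median of the corrections is -3.8 kcal/mol and four in five fall between -5.0 kcal/mol and -2.4 kcal/mol; for any such step of a class not counted here: take 3.8 kcal/mol off its electronic reaction energy; margin 1.4 kcal/mol. Narrowed to this class (210 counted steps) the median correction is -7.7 kcal/mol and four in five fall between -8.9 kcal/mol and -7.6 kcal/mol; this step lies at the upper end of that range. To estimate the reaction energy with zero-point energy of a further step of this class, take 7.7 kcal/mol off its electronic reaction energy and allow 1.2 kcal/mol (how far that range reaches from its median); the margins told here describe the correction's spread, not the reaction energy's accuracy. On this step the coarser rule gives 2.5 kcal/mol against -1.3 kcal/mol computed: 3.8 kcal/mol apart, outside the coarser rule's margin of 1.4 kcal/mol. By the class's median, 6.3 kcal/mol less 7.7 kcal/mol, the estimate for this step is -1.4 kcal/mol: a gap of 0.1 kcal/mol to the computed -1.3 kcal/mol, inside the class's margin of 1.2 kcal/mol; here the class's rule comes nearer.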